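Which bonds must be made and broken, and between which named atoms, in the step `C[Se@:7](=[O:2])[C:9]1(C2OCCO2)CCC[CH2:6]1>>C[Se:7][OH:2].C1C[C:9](C2OCCO2)=[CH:6]C1`?

The step drawn here, read from left to right, is a selenoxide syn elimination.

One bond forms, H6-O2, and two break, H6-C6 and C9-Se7. The reactant `C[Se@:7](=[O:2])[C:9]1(C2OCCO2)CCC[CH2:6]1` is a methyl selenoxide: Se7 bears a methyl group, a double bond to O2 and a single bond to C9, and the selenium is drawn as a stereocentre. C9 belongs to a saturated carbocycle of five ring atoms. Besides Se7 and its two ring neighbours, it carries a dioxolane ring, attached through the carbon between that ring's two oxygens. C6 is a ring methylene next to C9, and H6 is one of its two hydrogens. C6-C9 rises to a double bond. The product `[CH:6]1=[C:9](C2OCCO2)CCC1` is a cyclopentene, with C9 bearing the dioxolane ring and C6 one hydrogen. In the other product, `C[Se:7][OH:2]`, Se7 bears the methyl group and a single bond to O2, and O2 bears the former H6.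

On geometries from B3LYP-D3(BJ)/def2-SVP throughout: electronic energies in the gas phase, with barriers from the reactant at its lowest located minimum. From B3LYP-D3(BJ)/def2-SVP to B3LYP-D3(BJ)/def2-TZVP this step's barrier goes from 16.4 kcal/mol to 18.3 kcal/mol: by +1.9 kcal/mol. The moves of 151 steps computed alike in its class have the median +2.6 kcal/mol; eight of ten are found in the span from +1.6 kcal/mol to +3.2 kcal/mol: this step lies inside that span. The class's median added to the barrier at B3LYP-D3(BJ)/def2-SVP estimates the barrier at B3LYP-D3(BJ)/def2-TZVP for a next step computed alike, 1.0 kcal/mol being the allowance: among the steps counted the allowance covered eight of ten or more. Before anything is added, this step's two barriers stand 1.9 kcal/mol apart; with the median added the sum reads 19.0 kcal/mol and misses by 0.7 kcal/mol: within the allowance. This step is one of the 151 steps counted.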